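The ring in which the bonds change, at the saddle point of `O=CO[CH2:6][CH:3]=O>>[H][H].O=CO[CH:6]=[C:3]=O`, has four atoms: C3, C6, H6 and H3. The steps classed with this one are steps that start from one molecule, taken from two public data sets and computed anew; they share one pattern of bonds with it: a hydrogen-hydrogen bond forms, two carbon-hydrogen bonds break and a carbon-carbon single bond becomes a double bond. The class takes in which changing bonds share an atom and leaves out all else in a structure; in size the members go up to 9 non-hydrogen atoms.

What is the starting molecule? It is an open chain with an aldehyde at one end and a formate ester at the other. The aldehyde carbon C3 bears a doubly bonded oxygen and H3, and it is bonded to C6. C6 is a methylene carbon: it bears H6, a second hydrogen without a label, and the oxygen of the formyloxy group.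

Which bonds break, and which one forms? Two bonds break: C3-H3 on the aldehyde carbon and C6-H6 on the methylene carbon. One bond forms, H3-H6, and it makes up the whole of the product dihydrogen.

What is new in the other product? C3-C6 rises to a double bond, and the molecule is now a ketene. C3 bears two double bonds, one to C6 and one to its oxygen. C6 bears one hydrogen and the formyloxy oxygen.

Both barriers count from the minimum at the reactant end of the path, at B3LYP-D3(BJ)/def2-SVP in the gas phase, with geometries and harmonic frequencies of that level; in this class one molecule passes through the saddle point. To the electronic barrier is added the change in zero-point energy, the energy that a molecule's vibrations keep even at absolute zero. A correction of -6.0 kcal/mol leads from this step's barrier of 79.5 kcal/mol in electronic energy to 73.5 kcal/mol with zero-point energy. In the 87 steps counted for this class the median correction is -6.7 kcal/mol, four in five from -7.6 kcal/mol to -5.9 kcal/mol; this step's correction lies inside that range. The rule to carry over: electronic barrier less 6.7 kcal/mol gives the barrier with zero-point energy, within 0.9 kcal/mol for at least four in five counted steps. Here: 72.8 kcal/mol with the median correction, 73.5 kcal/mol by the calculation: 0.7 kcal/mol apart, inside the margin.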